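`C[BH-:9](C)[O+:7]=[CH:1]Cc1cccc(C(F)(F)F)c1`

Two methyl groups and one hydrogen, H9, sit on the boron atom B9 of the reactant, and O7 links B9 to C1. C1 carries a hydrogen of its own and a methylene group, which joins it to a benzene ring with a trifluoromethyl group in the meta position. The step is drawn as `C[BH-:9](C)[O+:7]=[CH:1]Cc1cccc(C(F)(F)F)c1>>C[B:9](C)[O:7][CH2:1]Cc1cccc(C(F)(F)F)c1`. As drawn, from left to right, this step is a hydride shift from boron to carbon in the Lewis adduct of a borane and a carbonyl compound. The reactant `C[BH-:9](C)[O+:7]=[CH:1]Cc1cccc(C(F)(F)F)c1` is one molecule with two formal charges as drawn: a negative charge on B9, which has four bonds, and a positive charge on O7, which has a double bond to C1 and a single bond to B9. One methylene carbon stands between C1 and the benzene ring, and the trifluoromethyl group sits on the ring carbon next but one to the ring carbon that bears this methylene. The two methyl groups, the methylene group and the substituted ring appear unchanged on both sides of the reaction. In the chain of B9, O7 and C1, the hydrogen H9 sits on one end and becomes bonded to the other end. H9-C1 is the one bond that forms, and B9-H9 is the one bond that breaks. C1-O7 drops to a single bond. B9-O7 is drawn as a single bond on both sides. The product `C[B:9](C)[O:7][CH2:1]Cc1cccc(C(F)(F)F)c1` is neutral as drawn. Its new bond is H9-C1, and C1 now bears two hydrogens, the methylene group and O7. B9 now has three bonds, to its two methyl groups and to O7. Electronic energies in the gas phase, barriers from the reactant at its lowest located minimum; both levels on geometries from B3LYP-D3(BJ)/def2-SVP. At B3LYP-D3(BJ)/def2-SVP this step's barrier is 11.3 kcal/mol, at B3LYP-D3(BJ)/def2-TZVP 10.8 kcal/mol: a move by -0.5 kcal/mol. Its class, 120 steps computed alike, has a median of -0.8 kcal/mol for that change, with eight of ten from -1.4 kcal/mol to -0.3 kcal/mol: this step lies inside that span. Add the class's median to a barrier at B3LYP-D3(BJ)/def2-SVP: in eight of ten or more of these steps the sum lay within 0.6 kcal/mol of the barrier at B3LYP-D3(BJ)/def2-TZVP; on a next step of the class allow for as much. This step's own sum, 10.5 kcal/mol, misses its barrier at B3LYP-D3(BJ)/def2-TZVP by 0.3 kcal/mol: within the allowance; without the median added the miss is 0.5 kcal/mol; this step is itself among the 120 steps counted.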